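The azide `[N-:7]=[N+:4]=[N:1]c1cccc([N+](=O)[O-])c1` has three nitrogens in a row: N1 carries an aryl ring with a nitro group in the meta position, N4 stands in the middle, and N7 is the terminal atom. The alkyne `C[C:3]#[C:8]Br` has a methyl group on C3 and a bromine on C8. N1-C3 forms and N7-C8 forms, so in the drawn product `Cc1c(Br)nnn1-c1cccc([N+](=O)[O-])c1` the methyl-bearing carbon stands next to the aryl-bearing nitrogen and the bromine-bearing carbon stands next to the terminal nitrogen. The ring of the product has five atoms, three nitrogens and two carbons. As drawn, from left to right, this step is a 1,3-dipolar cycloaddition of an azide to an alkyne.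

From these structures the forecaster reasoned that the meta nitro group would make the azide a slightly better partner. It reasoned that meta placement would give no direct conjugation, so that the effect should be mild. The forecaster judged that neither the methyl group nor the bromine would strongly activate the alkyne. One would expect a barrier typical of uncatalysed, thermally demanding cycloadditions. For the whole step the forecaster reasoned that two pi bonds would be traded for two new sigma bonds. It expected a downhill reaction, and it thought the aryl group, methyl group and bromine would take back some of that gain.

For the numbers, what follows is electronic energy at ωB97M-V/def2-TZVP on geometries from B3LYP-D3(BJ)/def2-SVP in the gas phase wherever nothing else is named, with each barrier counted from the separated molecules. The calculation finds a 21.1 kcal/mol barrier in electronic energy above the separated molecules at ωB97M-V/def2-TZVP//B3LYP-D3(BJ)/def2-SVP in the gas phase for this step. The blind forecast of 25.0 kcal/mol for the barrier in electronic energy above the separated molecules at ωB97M-V/def2-TZVP//B3LYP-D3(BJ)/def2-SVP in the gas phase came out 3.9 kcal/mol too high. The step as a whole has a reaction energy of -73.9 kcal/mol in electronic energy between the separate, relaxed molecules of the two sides at ωB97M-V/def2-TZVP//B3LYP-D3(BJ)/def2-SVP in the gas phase. Concerning the overall balance, the blind forecast of -58.0 kcal/mol for the reaction energy in electronic energy between the separate, relaxed molecules of the two sides at ωB97M-V/def2-TZVP//B3LYP-D3(BJ)/def2-SVP in the gas phase came out 15.9 kcal/mol too high.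

Turning to the level of theory, the barrier in electronic energy above the separated molecules in the gas phase, always with the saddle point and the minima on both sides as optimised at B3LYP-D3(BJ)/def2-SVP, comes to 15.5 kcal/mol at B3LYP-D3(BJ)/def2-SVP, 18.4 kcal/mol at B3LYP-D3(BJ)/def2-TZVP, 24.4 kcal/mol at M06-2X/def2-TZVP, 20.4 kcal/mol at ωB97X-D/def2-SVP and 21.1 kcal/mol at ωB97M-V/def2-TZVP. With the functional kept, going from B3LYP-D3(BJ)/def2-SVP to B3LYP-D3(BJ)/def2-TZVP//B3LYP-D3(BJ)/def2-SVP, in electronic energy in the gas phase, raises the barrier, counted from the separated molecules, by 2.8 kcal/mol. With the basis set kept, going from B3LYP-D3(BJ)/def2-SVP to ωB97X-D/def2-SVP//B3LYP-D3(BJ)/def2-SVP, in electronic energy in the gas phase, raises the barrier, counted from the separated molecules, by 4.8 kcal/mol. With both changed, going from B3LYP-D3(BJ)/def2-SVP to M06-2X/def2-TZVP//B3LYP-D3(BJ)/def2-SVP, in electronic energy in the gas phase, raises the barrier, counted from the separated molecules, by 8.9 kcal/mol.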